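Start with the ring of five reacting atoms at the saddle point of this step, `CC(=O)[C:3]#[N+:6][N-:8]C.c1csc([C:5]#[CH:4])c1>>CC(=O)[c:3]1[n:6][n:8](C)[cH:4][c:5]1-c1cccs1`: C3, N6 and N8 of the partner with the acetyl group, C4 and C5 of the partner with the thiophene ring. The step drawn here, read from left to right, is a 1,3-dipolar cycloaddition of a nitrile imine to an alkyne. What can you read off the drawing? C3 carries the acetyl group, N8 carries the methyl group, C5 carries the thiophene ring, and C4 carries a hydrogen. On the left, N6 bears a formal plus charge and N8 a formal minus charge; C3 and N6 share a triple bond, and so do C4 and C5. Which bonds have to form? Two of them: C3-C5 and N8-C4. On the right, those same five atoms stand in one ring, and the formal charges are gone.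

Where were the structures found? The saddle point and the minima on both sides were optimised at B3LYP-D3(BJ)/def2-SVP, and each other level in this case is a single point on those geometries. Two questions are open for you. How high is the barrier at the geometry's own level? And how far does the number differ from one level to another?

The setting, unless another is named: electronic energy, B3LYP-D3(BJ)/def2-SVP, the gas phase, with a barrier measured from the complex of the two partners. The optimised structures give a barrier of 14.8 kcal/mol in electronic energy above the complex of the two partners at B3LYP-D3(BJ)/def2-SVP in the gas phase. For the whole step, you get a -102.5 kcal/mol reaction energy in electronic energy between the minima at the two ends of the path at B3LYP-D3(BJ)/def2-SVP in the gas phase.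

Now take the single points, one level after another, beginning with the level that carries no dispersion term. That level gives a barrier of 15.6 kcal/mol in electronic energy above the complex of the two partners at B3LYP/def2-SVP//B3LYP-D3(BJ)/def2-SVP in the gas phase. Beside that barrier stands a -102.0 kcal/mol reaction energy in electronic energy between the minima at the two ends of the path at B3LYP/def2-SVP//B3LYP-D3(BJ)/def2-SVP in the gas phase. What does the dispersion term do at the geometry's own level? At B3LYP-D3(BJ)/def2-SVP, in electronic energy, the D3(BJ) dispersion term moves the barrier, counted from the complex of the two partners, by 0.8 kcal/mol: the two values count as about the same.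

The next level has a different basis set and again carries no dispersion term. Here the calculation has a barrier of 14.7 kcal/mol in electronic energy above the complex of the two partners at B3LYP/6-31G(d)//B3LYP-D3(BJ)/def2-SVP in the gas phase. Alongside it stands a -102.1 kcal/mol reaction energy in electronic energy between the minima at the two ends of the path at B3LYP/6-31G(d)//B3LYP-D3(BJ)/def2-SVP in the gas phase. How far is that barrier from the reference? With B3LYP-D3(BJ)/def2-SVP as the reference, B3LYP/6-31G(d)//B3LYP-D3(BJ)/def2-SVP moves the barrier, counted from the complex of the two partners, by no more than 0.1 kcal/mol, in electronic energy in the gas phase: the two values count as about the same.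

Two levels are left, and they share a functional of their own. Take the one with the basis set you have just met: it yields a barrier of 16.7 kcal/mol in electronic energy above the complex of the two partners at M06-2X/6-31G(d)//B3LYP-D3(BJ)/def2-SVP in the gas phase. Beside it stands a -109.2 kcal/mol reaction energy in electronic energy between the minima at the two ends of the path at M06-2X/6-31G(d)//B3LYP-D3(BJ)/def2-SVP in the gas phase. And against the reference? With B3LYP-D3(BJ)/def2-SVP as the reference, M06-2X/6-31G(d)//B3LYP-D3(BJ)/def2-SVP gives a barrier, counted from the complex of the two partners, that is 1.9 kcal/mol higher, in electronic energy in the gas phase.

The final single point brings a barrier of 17.6 kcal/mol in electronic energy above the complex of the two partners at M06-2X/6-311+G(d,p)//B3LYP-D3(BJ)/def2-SVP in the gas phase. With that barrier comes a -102.6 kcal/mol reaction energy in electronic energy between the minima at the two ends of the path at M06-2X/6-311+G(d,p)//B3LYP-D3(BJ)/def2-SVP in the gas phase. How far is this one from the reference? With B3LYP-D3(BJ)/def2-SVP as the reference, M06-2X/6-311+G(d,p)//B3LYP-D3(BJ)/def2-SVP gives a barrier, counted from the complex of the two partners, that is 2.8 kcal/mol higher, in electronic energy in the gas phase.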